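The forecaster thought at once of a small ring that would want to open. The reactant `[H]/N=[C:2]1/C[C@H:1]([NH2:7])[N:3]1O` is a ring of four atoms. C2 carries the imine group outside the ring and is bonded to N3, the ring nitrogen that bears the hydroxyl group. C1 is the ring carbon bonded to N3 and to the amino nitrogen N7. A methylene group joins C1 and C2 on the other side. In the product `[H]/N=[C:2](/C/[CH:1]=[N:3]/O)[NH2:7]` the ring is open and the amino group sits on C2. Between the two drawings N7-C1 breaks, C2-N3 breaks and C2-N7 forms, and C1-N3 rises to a double bond. The four reacting atoms, C1, N7, C2 and N3, form a ring of four at the transition state.

The forecaster reasoned that the amino nitrogen would attack the imine carbon from inside the molecule. It reasoned that opening the small ring would release energy, and that the two conjugated groups of the product would add to that. A step that gives off so much energy should, the forecaster argued, have a transition state close to the reactant. At such a transition state the amino lone pair was expected to have only begun to reach for C2. The forecaster pictured N7 bridging C1 and C2, with its old bond stretched but largely kept and the new bond expected to be the longer of the two. On the barrier the forecaster reasoned that three bonds changing at once and an awkward angle of approach should make it costly. It thought that the opening of the ring and the reactivity of the amino group would keep the cost under that of simply pulling a bond apart.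

Now the calculation, geometry first. The saddle point shows lengths of 1.54 Å for N7-C1 and 2.24 Å for C2-N3 and 1.82 Å for C2-N7 at the transition state. To read how far each bond has changed, a convention is needed: the charges are IAO charges and the bond orders are of Wiberg's kind, in the IAO basis, at B3LYP-D3(BJ)/def2-SVP on the data set's geometries. On the ring bond and the old bond of the amino group: the bond order of C2-N3 at the transition state, 0.31, is smaller than that of N7-C1, 0.86. The new bond shows a bond order of 0.54 for C2-N7 at the transition state. As shares of each bond's change: C2-N3 stands at 74% of its change in bond order, and C2-N7 stands at 46% of its change in bond order. For the old bond of the migrating nitrogen, N7-C1 stands at 15% of its change in bond order. Over all three, on average the three forming and breaking bonds stand at 45% of their change in bond order.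

The energies need a convention too: unless something else is named, an energy here is an electronic energy at B3LYP-D3/TZVP in the gas phase, and a barrier is counted from the reactant as the data set optimised it on its own. The RGD1 data set gives the energies, at B3LYP-D3/TZVP; ours, on the set's geometries, are the bond orders and charges, at B3LYP-D3(BJ)/def2-SVP; the set assigned the saddle point to this reaction with a trained classifier, and it reports no path followed from it at a DFT level. The data set lists this step in the opposite direction: the side told here as the reactant is the one that it lists as the product, and the barrier told here is counted from the data set's own energies of the saddle point and of that side. For the climb the calculation gives a barrier of 63.4 kcal/mol in electronic energy at B3LYP-D3/TZVP in the gas phase (above the reactant as the data set optimised it on its own). Between the two sides it gives a reaction energy of -18.6 kcal/mol in electronic energy at B3LYP-D3/TZVP in the gas phase (between the molecules of the two sides, each as the data set optimised it on its own). For the way back it gives a reverse barrier of 82.0 kcal/mol in electronic energy at B3LYP-D3/TZVP in the gas phase (above the product as the data set optimised it on its own).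

That leaves the verdicts, item by item. On the bond that the amino group gives up: the blind forecast of 1.62 Å for N7-C1 at the transition state is 0.08 Å longer than the calculated value and counts as a hit. On the bond that it makes: the forecast of 1.90 Å for C2-N7 is 0.08 Å longer than the calculated value and counts as a hit. On the place of the saddle point between the two sides: the blind forecast that the transition state would be early does not hold: the saddle point is central. On the height of the climb: the blind forecast of 33.0 kcal/mol for the barrier in electronic energy at B3LYP-D3/TZVP in the gas phase (above the reactant as the data set optimised it on its own) lies 30.4 kcal/mol under the calculated value.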